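`c1cc(F)ccc1-c1o[c:5](cc1-c1ccncc1)[CH:7]1[CH2:2][CH2:4][N:3]([CH3:8])[CH2:1][CH2:6]1`

We begin with the groups that touch the saturated ring: C5 of the furan sits on C7, and the methyl C8 sits on N3.

`c1cc(F)ccc1-c1o[c:5](cc1-c1ccncc1)[CH:7]1[CH2:2][CH2:4][N:3]([CH3:8])[CH2:1][CH2:6]1`

Tracing the ring on the board, we find that the moving part runs from C4 through C2, C7, C6 and C1 to N3, and N3 closes the loop back to C4. The step is a piperidine ring moving out of its chair. The furan also carries the fluorophenyl and pyridyl rings, out away from the action. Both energies and geometries stem from OrbMol v2 (a neural network potential). In the chair, C5 on C7 is equatorial and C8 on N3 is axial.

The forecaster started from the chair and judged it somewhat strained, with the methyl C8 axial on N3 and lying over the axial hydrogens on C2 and C6. Leaving the chair, the forecaster reasoned, released part of that crowding, as a twist-boat splayed the groups on nitrogen toward a bisecting position, and the end point therefore sat lower above the raised start than an ordinary chair-to-twist gap. The furan on C7 looked remote from nitrogen, ready to take a pseudo-equatorial site in the twist-boat with little added strain, while the pyridyl and fluorophenyl groups stayed spectators. The barrier was placed at a half-chair-like structure with several ring torsions eclipsed at once. Starting from the cost in an all-carbon ring, the forecaster took something off for the shorter carbon-nitrogen bonds, the easily flattened nitrogen and the partly relieved methyl, and gave a little back for eclipsing around C7 with its bulky substituent. The forecast came out as a barrier somewhat under the carbocycle figure and a net rise well below the ordinary gap.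

Now we turn to the calculation. The potential approximates ωB97M-V/def2-TZVPD. What does the ring become? The two minima are a chair and a twist-boat. What happens at the nitrogen along the way? In the chair the sum of the three bond angles at N3 is about 335°, at the saddle point 337°, in the twist-boat about 335°. How deep is the ring puckered at each stop? The total pucker of the ring reads 0.56 Å at the transition state, against 0.55 Å in the chair and 0.78 Å in the twist-boat. Barriers start from the starting minimum, as gas-phase electronic energy, unless said otherwise. From there we write down a climb of 11.9 kcal/mol in electronic energy to the saddle point and a barrier of 12.4 kcal/mol in free energy at 298 K, low modes treated after Grimme. The path began from one starting conformer. Where does the forecast land? For the barrier in electronic energy the guess came to 8.8 kcal/mol, 3.1 kcal/mol too low. The same saddle point gives a barrier of 6.9 kcal/mol in electronic energy for the way back. The step ends 5.0 kcal/mol above its start in electronic energy. The free energy of the step at 298 K comes to 4.8 kcal/mol. The forecast of 3.5 kcal/mol for end minus start in electronic energy came out 1.5 kcal/mol too low. A chair with an axial group need not be the lower of the ring's two chairs. We stop the arrow at the twist-boat. This is the first leg of a ring inversion; the way on to the other chair was not computed.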